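What sits on and next to the reacting atoms in `CC[C@@H]1[C@@H](C=O)[C@H:3]2[N:5]=[N:7][C@@H:6]1[CH:1]=[N:4]2>>CC[C@@H]1[C@@H](C=O)[CH:3]=[N:4][CH:1]=[CH:6]1.[N:7]#[N:5]`? C3 carries one hydrogen and is joined to the carbon bearing the formyl group. C6 carries one hydrogen and is joined to the carbon bearing the ethyl group, and C1 carries one hydrogen as well.

The step drawn here, read from left to right, is a retro-Diels-Alder loss of dinitrogen from the bicyclic adduct of an azine and an alkene.

What is each molecule? The reactant is a bicycle with C3 and C6 as its bridgeheads. Three bridges of two atoms each span them: N5 and N7, joined by a double bond; C1 and N4, also joined by a double bond; and the two carbons that bear the formyl and ethyl groups. The product side holds two molecules. One is dinitrogen. The other is a single six-membered ring with one nitrogen atom and two double bonds.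

Which bonds are gone, and which are new? Two bonds break, C6-N7 and N5-C3, and each bridgehead loses its link to a nitrogen of the departing pair. No two atoms that stand apart in the reactant are bonded in the products. The new multiple bonds lie between atoms already joined: N7-N5 rises to a triple bond, while C6-C1 and C3-N4 each rise to a double bond. N4-C1 drops to a single bond.

A reaction energy is the difference between the separate, relaxed molecules of the two sides; only the level of the energy changes: the geometries are those of B3LYP-D3(BJ)/def2-SVP; electronic energies in the gas phase are used throughout. The reaction energy of this step is -28.3 kcal/mol at B3LYP-D3(BJ)/def2-SVP, -31.1 kcal/mol at ωB97M-V/def2-TZVP: the reaction energy shifts by -2.8 kcal/mol. Within the class, over 538 counted steps, the shift has a median of -3.1 kcal/mol, eight of ten from -3.6 kcal/mol to -2.4 kcal/mol; this step is among those counted and lies inside that span. With a further step of this class in hand, the estimate of the reaction energy at ωB97M-V/def2-TZVP is the value at B3LYP-D3(BJ)/def2-SVP less 3.1 kcal/mol, give or take 0.7 kcal/mol (how far the span above reaches from its median); such a margin covers the move from one level to the other and says nothing of the error left at the second. This step by the rule: -28.3 kcal/mol less 3.1 kcal/mol comes to -31.4 kcal/mol; the calculation at ωB97M-V/def2-TZVP has -31.1 kcal/mol, 0.3 kcal/mol away, inside the margin.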